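What can be read off the structures before any energy is asked for? In `CC(=O)[CH:4]=[N+:6]=[N-:9]` the carbon C4 bears an acetyl group and one hydrogen, and it is joined to N6, which carries the terminal nitrogen N9. In `C[C:5](C=O)=[CH2:7]` the carbon C5 bears a methyl group and a formyl group, and C7 is a methylene end. The product `CC(=O)[C@H:4]1[N:6]=[N:9][C@:5](C)(C=O)[CH2:7]1` is a ring of five atoms. Two new bonds are drawn: C4-C7 forms and N9-C5 forms, and C7-C5 and C4-N6 each drop to a single bond.

What would one expect for the height of the climb? The forecaster reasoned that the acetyl group on the dipole's carbon should make that carbon a weaker nucleophile and so add to the barrier. It reasoned that the formyl group on the alkene should keep the orbital gap reasonable. The forecaster thought that the methyl group would add a cost where the nitrogen closes onto a carbon with four substituents. The barrier was expected in the middle of the range for cycloadditions of this kind. For the reaction energy, the forecaster argued that two pi bonds would be traded for two sigma bonds with a strong release of energy, and that the lost conjugation of the acyl diazo unit would offset only a part of it.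

Which number is meant by the barrier has to be fixed before one is quoted: the level is ωB97M-V/def2-TZVP//B3LYP-D3(BJ)/def2-SVP in the gas phase and the energies are given in electronic energy, unless something else is named; a barrier is counted from the separated molecules. At that convention the saddle point stands at a barrier of 17.7 kcal/mol in electronic energy above the separated molecules at ωB97M-V/def2-TZVP//B3LYP-D3(BJ)/def2-SVP in the gas phase. The blind forecast of 17.0 kcal/mol for the barrier in electronic energy above the separated molecules at ωB97M-V/def2-TZVP//B3LYP-D3(BJ)/def2-SVP in the gas phase lies 0.7 kcal/mol under the calculated value and counts as a hit. Where does the ring lie against its two starting molecules? The blind forecast of -35.0 kcal/mol for the reaction energy in electronic energy between the separate, relaxed molecules of the two sides at ωB97M-V/def2-TZVP//B3LYP-D3(BJ)/def2-SVP in the gas phase lies 7.2 kcal/mol under the calculated value.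

How does the same saddle point read at other levels? Side by side, on the geometries optimised at B3LYP-D3(BJ)/def2-SVP, the saddle point's and those of the minima on both sides, the barrier in electronic energy above the separated molecules in the gas phase comes to 13.0 kcal/mol at B3LYP-D3(BJ)/def2-SVP, 16.7 kcal/mol at M06-2X/6-311+G(d,p), 14.7 kcal/mol at PBE0-D3(BJ)/def2-TZVP, 15.9 kcal/mol at ωB97X-D/def2-SVP and 17.7 kcal/mol at ωB97M-V/def2-TZVP. Each shift can be counted against the geometry's own level. For one functional, going from B3LYP-D3(BJ)/def2-SVP to PBE0-D3(BJ)/def2-TZVP//B3LYP-D3(BJ)/def2-SVP, in electronic energy in the gas phase, raises the barrier, counted from the separated molecules, by 1.8 kcal/mol. For another, going from B3LYP-D3(BJ)/def2-SVP to ωB97X-D/def2-SVP//B3LYP-D3(BJ)/def2-SVP, in electronic energy in the gas phase, raises the barrier, counted from the separated molecules, by 3.0 kcal/mol. And finally, going from B3LYP-D3(BJ)/def2-SVP to M06-2X/6-311+G(d,p)//B3LYP-D3(BJ)/def2-SVP, in electronic energy in the gas phase, raises the barrier, counted from the separated molecules, by 3.7 kcal/mol.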